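Student: In this reaction, which bonds change between which atoms, and what can I say about its barrier?

Tutor: Begin with the groups at the reacting atoms, as the structures are drawn: `C[C:8]#[N+:2][N-:1][C:4](c1ccncc1)=[CH2:5]>>C[C:8]1=[N:2][N:1]=[C:4](c2ccncc2)[CH2:5]1`. The step drawn here, read from left to right, is a 1,5-electrocyclisation of an N-vinyl nitrile imine. Read the reactant along its chain of labelled atoms. C8 carries a methyl group and is joined to N2 by a triple bond. N2 bears a formal positive charge, and its neighbour N1 bears a formal negative charge. N1 is joined to C4 by a single bond. C4 carries a pyridine ring, attached through the ring carbon opposite the ring nitrogen, and it is joined to C5 by a double bond. C5 is a methylene end with two hydrogens. The chain therefore runs from C8 through N2, N1 and C4 to C5, and its two ends are the atoms that meet. Now take the changes one bond at a time. C8-C5 forms, and it is the one new bond between atoms that were apart in the reactant. As drawn, no bond breaks. N1-C4 rises to a double bond. C4-C5 drops to a single bond. C8-N2 is drawn as a triple bond in the reactant and as a double bond in the product. The methyl group and the pyridine ring stand outside these changes, each staying on its own carbon. The product is a neutral five-membered ring, in which C8 still bears its methyl group, C4 its pyridine ring, and C5 its two hydrogens, now as a methylene between two ring carbons.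

In this class one molecule passes through the saddle point; level, geometries and harmonic frequencies: B3LYP-D3(BJ)/def2-SVP, gas phase; both barriers count from the reactant at its lowest located minimum. Vibrations keep half a quantum each even at absolute zero: the zero-point energy; its change on the way to the saddle point goes into the barrier. This reaction's barrier: 17.8 kcal/mol in electronic energy, 17.0 kcal/mol with zero-point energy; the correction is -0.8 kcal/mol. Over 99 counted reactions of the class: a median of -0.7 kcal/mol, -0.8 kcal/mol to -0.5 kcal/mol for four in five. Taking 0.7 kcal/mol off the electronic barrier of each of these reactions gave the one with zero-point energy to within 0.2 kcal/mol in at least four cases in five: the margin to keep. For this reaction the median correction gives 17.1 kcal/mol, the computed barrier 17.0 kcal/mol: a gap of 0.1 kcal/mol, inside the margin.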